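Let us begin with what the forecaster could see, and what not. It had the two reactants, `N[CH2:7][CH2:9][OH:6]` and `C[C:8](C)=[NH:3]`, and the two products, `[O:6]=[CH2:9]` and `C[C:8](C)([NH2:3])[CH2:7]N`. It had the list of bonds that change. It had no energy, no length and no bond order from any calculation.

Read the structures with me. In the reactant H6 sits on O6, O6 on C9, and C9 on C7, which carries the amino group. In the other reactant C8 bears two methyl groups and a double bond to N3. What has to happen between the two sides? C7-C8 forms and N3-H6 forms. C9-C7 breaks and O6-H6 breaks. C9-O6 rises to a double bond, and C8-N3 drops to a single bond. The reacting atoms H6, O6, C9, C7, C8 and N3 close a ring of six atoms at the transition state.

How did the forecaster get from there to a barrier? The forecaster reasoned that C7 is a saturated carbon with no pi system to help it. It reasoned that C7 would have to trade one sigma bond for another. The forecaster thought that the amino group on C7 would do nothing useful for negative charge building up there. The forecaster judged C8 to be only moderately electrophilic with its two methyl groups. From all this it expected a high barrier.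

And the geometry? The forecaster argued that C7 could not keep both carbon partners close. Both partial carbon-carbon bonds should therefore be strongly stretched, the forming one expected to be somewhat longer than the breaking one. The forecaster also expected the two sides to be nearly balanced in energy. From the comparable stretching and that balance the forecaster concluded that the transition state would be central.

The RGD1 data set reports no path followed from this saddle point at a DFT level; it assigned the saddle point to this reaction with a trained classifier. The saddle point and the energies are the set's: electronic energies at B3LYP-D3/TZVP in the gas phase, each side as the set optimised it, each molecule on its own. Ours, at B3LYP-D3(BJ)/def2-SVP on the set's geometries, are the bond orders (Wiberg, IAO basis) and the IAO charges.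

Take the forming carbon-carbon bond to begin with. The optimised saddle point has a C7-C8 distance of 2.55 Å at the transition state. The forecast of 2.25 Å for C7-C8 is 0.30 Å shorter than the calculated value. What about its breaking counterpart? There the structure shows a C9-C7 distance of 2.25 Å. On this length, the forecast of 2.15 Å for C9-C7 is 0.10 Å shorter than the calculated value and counts as a hit.

You will want the hydrogen as well. The same structure has an N3-H6 distance of 1.04 Å and an O6-H6 distance of 1.64 Å.

How far has each bond come? Lengths alone do not tell you, so turn to the bond orders. For the two carbon-carbon bonds: C7-C8 has made 29% of its change in bond order, and C9-C7 has made 61% of its change in bond order. For the two bonds to H6: N3-H6 has made 82% of its change in bond order, and O6-H6 has made 85% of its change in bond order. Setting carbon against hydrogen, at the transition state, C7-C8 is less advanced than N3-H6, and at the transition state, O6-H6 is further along than C9-C7. On average the four forming and breaking bonds stand at 64% of their change in bond order at the transition state. Where does that place the saddle point between the two sides? The blind forecast that the transition state would be central does not hold: the transition state is late.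

Now the energies. Between reactants and products the calculation finds a 2.2 kcal/mol reaction energy. For the way back there is a reverse barrier above the separate products that comes to 55.8 kcal/mol. How high is the forward climb? The saddle point stands at a barrier of 58.0 kcal/mol above the separate reactants. Against that number, the blind forecast of 65.0 kcal/mol for the barrier lies 7.0 kcal/mol over the calculated value. A second calculation, at the more reliable ωB97M-V/def2-TZVP//B3LYP-D3(BJ)/def2-SVP and with each molecule at its lowest located minimum, gives this step a forward barrier of 68.7 kcal/mol.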